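Read from its structures, `[CH3:5][OH:8].CCOC(C)(C)[CH:1]=[O:2]>>[CH2:5]=[O:8].CCOC(C)(C)[CH2:1][OH:2]` places a hydroxyl group on C5 of methanol and an aldehyde group on a carbon that bears two methyl groups and an ethoxy group. The step drawn here, read from left to right, is an uncatalysed transfer of two hydrogens from an alcohol to a carbonyl group. The alcohol `[CH3:5][OH:8]` has C5 bonded to O8, H5 and two further hydrogens, and O8 carries H8. In the aldehyde `CCOC(C)(C)[CH:1]=[O:2]`, C1 carries one hydrogen, a double bond to O2 and the substituted carbon, while O2 has no other bond. Two bonds to hydrogen break and two form. H5-C5 breaks and H5-C1 forms, which passes H5 from carbon to carbon. O8-H8 breaks and H8-O2 forms, which passes H8 from oxygen to oxygen. C5-O8 rises to a double bond and C1-O2 drops to a single bond. The products are formaldehyde, `[CH2:5]=[O:8]`, with two hydrogens on C5, and the primary alcohol `CCOC(C)(C)[CH2:1][OH:2]`, with H5 new on C1 and H8 new on O2. The two barriers told here count from the separated molecules; in this class two molecules meet at the saddle point; all at B3LYP-D3(BJ)/def2-SVP in the gas phase, the geometries and harmonic frequencies too. To the electronic barrier is added the change in zero-point energy, the energy that a molecule's vibrations keep even at absolute zero. -2.1 kcal/mol: that is the correction of this step, whose barrier is 19.5 kcal/mol in electronic energy and 17.4 kcal/mol with zero-point energy. In the 131 steps counted for this class the median correction is -2.4 kcal/mol, four in five from -2.9 kcal/mol to -2.0 kcal/mol; this step's correction lies inside that range. With only the electronic barrier of a further step in hand: take off 2.4 kcal/mol, keep 0.5 kcal/mol as margin; at least four of five counted steps lay inside. Here: 17.1 kcal/mol with the median correction, 17.4 kcal/mol by the calculation: 0.3 kcal/mol apart, inside the margin. B3LYP-D3(BJ)/def2-SVP puts this step's electronic barrier too low: on the same geometries ωB97M-V/def2-TZVP gives 28.8 kcal/mol.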